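Seeing the structures, the forecaster thought of a carbamoyl group handed from nitrogen to carbon inside one molecule. The forecaster reasoned that the migrating carbon would have to keep hold of both partners at once. It reasoned that overlap with both could not be good at the same moment, and that this should make the step costly.

What I can read off the drawings myself. The reactant is `C[C:3](C)=[C:9](O)[NH:1][C:4](N)=O` and the product is `[H]/[N:1]=[C:9](\O)[C:3](C)(C)[C:4](N)=O`. N1 is bonded to C9 and to C4; C9 carries the hydroxyl group and is double-bonded to C3; C3 carries two methyl groups. Between the two drawings C4-C3 forms and N1-C4 breaks. C9-C3 drops to a single bond. N1-C9 rises to a double bond. The four reacting atoms N1, C9, C3 and C4 make a ring of four atoms at the transition state.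

Back to the forecast. The forecaster argued that some features should ease the transfer. It thought the carbonyl of the migrating group could take up electron density while the bond to nitrogen stretched. It thought C3 would be electron rich, so that the transfer should have a polar character. The forecaster held that the amino group on C4 would stabilise positive character there. Against that, the forecaster expected the two methyl groups on C3 to add to the cost. It expected the product to lie close in energy to the reactant. From all this it guessed its barrier. For the geometry, the forecaster reasoned that making and breaking would be coupled through the one small ring. With a reaction energy expected near zero, it guessed a central transition state. It pictured the bond to nitrogen as clearly stretched and the new carbon-carbon bond as still long, with C4 expected to bridge both atoms almost evenly.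

Now the calculation, geometry to begin with. The saddle point has C4-C3 at 2.00 Å and N1-C4 at 1.53 Å at the transition state. A note on definitions for what comes next: bond orders are Wiberg bond orders in the IAO basis and charges are IAO charges, at B3LYP-D3(BJ)/def2-SVP on the data set's geometries. The calculation gives a C4-C3 bond order of 0.45 at the transition state and an N1-C4 bond order of 0.79. On how far each has come: C4-C3 has made 49% of its change in bond order, and N1-C4 has made 26% of its change in bond order. At the transition state, N1-C4 is less advanced than C4-C3. For the pair as a whole, on average the two forming and breaking bonds stand at 38% of their change in bond order at the transition state. The two bonds of the ring that stay bonded show an N1-C9 bond order of 1.47 and a C9-C3 bond order of 1.15. The charges I want to keep are 0.46 e on C4, -0.29 e on N1 and -0.14 e on C3.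

Energies next, with the convention: barriers are counted from the reactant as the data set optimised it on its own; unless something else is named they are given in electronic energy, in the gas phase, at B3LYP-D3/TZVP. The energies are the RGD1 data set's own, at B3LYP-D3/TZVP; the set assigned the saddle point to this reaction with a trained classifier and reports no path followed from it at a DFT level; bond orders and charges are ours, at B3LYP-D3(BJ)/def2-SVP on the data set's geometries. The calculation gives a 58.1 kcal/mol barrier in electronic energy at B3LYP-D3/TZVP in the gas phase (above the reactant as the data set optimised it on its own). For the two sides it gives a reaction energy of -1.3 kcal/mol in electronic energy at B3LYP-D3/TZVP in the gas phase (between the molecules of the two sides, each as the data set optimised it on its own). The way back has a reverse barrier of 59.4 kcal/mol in electronic energy at B3LYP-D3/TZVP in the gas phase (above the product as the data set optimised it on its own).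

Verdicts, item by item. On the barrier: the blind forecast of 40.0 kcal/mol for the barrier in electronic energy at B3LYP-D3/TZVP in the gas phase (above the reactant as the data set optimised it on its own) came out 18.1 kcal/mol too low. On the forming bond: the blind forecast of 2.10 Å for C4-C3 at the transition state came out 0.10 Å too long, which counts as a hit. On the breaking bond: the forecast of 1.90 Å for N1-C4 came out 0.37 Å too long. On where the transition state stands: the blind forecast that the transition state would be central does not hold: the transition state is early.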